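What does the step `C[Si](C)(C)C[S@:6]([CH2:3][CH:9]=[CH2:8])=[O:7]>>C[Si](C)(C)C[S:6][O:7][CH2:8][CH:9]=[CH2:3]` do to its atoms and bonds, and what does it say for a further step of its class?

Sulfur S6 of the reactant carries three groups: oxygen O7, drawn with a double bond; an allyl chain, joined through its methylene C3; and a methylene bearing a trimethylsilyl group. Within the chain, C3 is bonded to the methine C9, and C9 is joined by a double bond to the terminal methylene C8. The step drawn here, read from left to right, is a [2,3]-sigmatropic rearrangement of an allylic sulfoxide or selenoxide (the Mislow-Evans type).

The reactant is an allyl trimethylsilylmethyl sulfoxide, with S6 drawn as a stereocentre. The product is a sulfenate ester: S6 has two neighbours, the silylmethyl carbon and O7, and O7 carries the allyl chain through C8. On the product side, C8-O7 is the new bond and C3-S6 is gone. C8-C9 drops to a single bond, C9-C3 rises to a double bond, and S6-O7 drops to a single bond. The sulfur of the product carries no stereo mark. At the transition state, S6, O7, C8, C9 and C3 form a ring of five atoms.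

A reaction energy is the difference between the reactant and the product, each at its lowest located minimum; electronic energies in the gas phase are used throughout; both levels are run on one set of geometries, from B3LYP-D3(BJ)/def2-SVP. This step's reaction energy reads 0.6 kcal/mol at M06-2X/def2-TZVP and 2.8 kcal/mol at ωB97M-V/def2-TZVP; the shift is +2.2 kcal/mol. In this class, with 139 steps counted, the median shift is +1.4 kcal/mol, with eight of ten between 0.0 kcal/mol and +2.2 kcal/mol; this step is among those counted and lies at the upper end of that span. On a further step of the class, add 1.4 kcal/mol to the value at M06-2X/def2-TZVP, and the result estimates its reaction energy at ωB97M-V/def2-TZVP, usually to within 1.4 kcal/mol (how far the span above reaches from its median); such a margin covers the move from one level to the other and says nothing of the error left at the second. Applied to this step, the rule turns 0.6 kcal/mol into 2.0 kcal/mol (plus 1.4 kcal/mol); the calculation at ωB97M-V/def2-TZVP has 2.8 kcal/mol; the difference, 0.8 kcal/mol, is inside the margin.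

How often such an estimate holds was counted on some computed cases of the class; for further cases it may hold less often.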